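`C/[N+:3]([O-:9])=[CH:2]/c1cccc(Cl)c1.C[C:5]1=[CH:4]C1`

Five atoms make up the ring in which the bonds change: C2, N3 and O9 on one partner, C4 and C5 on the other. As drawn, the reaction is `C/[N+:3]([O-:9])=[CH:2]/c1cccc(Cl)c1.C[C:5]1=[CH:4]C1>>C[N:3]1[O:9][C@H:4]2C[C@@:5]2(C)[C@@H:2]1c1cccc(Cl)c1`. As drawn, from left to right, this step is a 1,3-dipolar cycloaddition of a nitrone to an alkene. The ring that holds the reacting double bond sits under the dipole's middle atom, and the group on that ring's reacting carbon points away from that atom.

On the left-hand molecule, N3 carries a methyl group and a formal positive charge, O9 carries the formal negative charge, and C2 carries one hydrogen and a chlorophenyl ring with its chlorine meta to the point of attachment. In the other molecule, C5 carries a methyl group, C4 carries one hydrogen, and the two are also joined through a methylene carbon. Two bonds form: C2-C5 and O9-C4. C2-N3 drops to a single bond, and so does C5-C4. The product as drawn is two rings sharing one bond, a three-membered ring of carbon and a five-membered ring with nitrogen and oxygen side by side. In it, C2 stands next to N3 and C5, and O9 stands between N3 and C4.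

Open for anyone planning this step are where the top of the climb lies, how high it is, and how the two new bonds share the work. A word on the numbers: the setting, unless another is named: electronic energy, B3LYP-D3(BJ)/def2-SVP, the gas phase, with a barrier measured from the complex of the two partners. The bond orders are of Wiberg's kind, in the IAO basis and the charges are IAO charges.

The atoms to look at are C2, C5, O9 and C4: at 3% of the stretch of the path in which the bonds change, the electronic energy at B3LYP-D3(BJ)/def2-SVP in the gas phase is 6.9 kcal/mol above the complex of the two partners, with C2-C5 at 2.80 Å (bond order 0.05), O9-C4 at 2.48 Å (0.07).

Where does the transition state lie? The transition state comes at 44% of the stretch of the path in which the bonds change. How high is the top? The computed path has a barrier that comes to 15.1 kcal/mol above the complex of the two partners, in electronic energy at B3LYP-D3(BJ)/def2-SVP in the gas phase. Recomputing the energies on the same structures gives a barrier that comes to 17.9 kcal/mol above the complex of the two partners, in electronic energy at ωB97M-V/def2-TZVP//B3LYP-D3(BJ)/def2-SVP in the gas phase.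

How far have the bond changes come by then? Judged by how far the bond changes have come at the transition state, 33% on average (under 40% early, over 60% late), the transition state is early; the per cent of the stretch says where it lies on the way, which is another measure. Which of the two new bonds has come further at the transition state? At the transition state, O9-C4 and C2-C5 are about equally far along. And along the whole path, do the two new bonds change together or one after the other? Along the path O9-C4 and C2-C5 change together. At which point of the stretch does each get to the middle of its change? C2-C5 reaches half of its change at 57% of the stretch of the path in which the bonds change, and O9-C4 reaches half of its change at 55% of that stretch. The path runs in one stage.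

Back to C2, C5, O9 and C4: at 99% of the stretch of the path in which the bonds change, the electronic energy at B3LYP-D3(BJ)/def2-SVP in the gas phase is 25.1 kcal/mol below the complex of the two partners, with C2-C5 at 1.65 Å (bond order 0.90), O9-C4 at 1.48 Å (0.93). At 99% of that stretch the path is not yet at its end: the energy there lies 10.3 kcal/mol above the minimum at the product end of the path. For the whole step the calculation gives a reaction energy of -35.4 kcal/mol between the minima at the two ends of the path, in electronic energy at B3LYP-D3(BJ)/def2-SVP in the gas phase.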